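`FC(F)(F)[C:9]#[N+:4][O-:3].CCS(=O)(=O)[C:6]#[N:1]>>CCS(=O)(=O)[c:6]1[o:3][n:4][c:9](C(F)(F)F)[n:1]1`

`FC(F)(F)[C:9]#[N+:4][O-:3].O=S(=O)(c1ccc(Cl)cc1)[C:6]#[N:1]>>O=S(=O)(c1ccc(Cl)cc1)[c:6]1[o:3][n:4][c:9](C(F)(F)F)[n:1]1`

The two reactions drawn here belong to one class: read from left to right, each is a 1,3-dipolar cycloaddition of a nitrile oxide to a cyano group.

One thing differs between the two drawings: the ethyl member has an ethyl group on the sulfonyl sulfur, and the 4-chlorophenyl member has a 4-chlorophenyl group there, a six-membered carbon ring with chlorine on the carbon opposite the sulfur. The nitrile oxide is the same molecule in both: C9 carries a trifluoromethyl group and is triple-bonded to N4, and N4 is bonded to O3, with a formal plus charge on N4 and a formal minus charge on O3. The other partner is a sulfonyl cyanide, with C6 triple-bonded to N1 and C6 attached to the sulfonyl sulfur.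

In both reactions two bonds form, C9-N1 and O3-C6, and no bond breaks as drawn. C9-N4 and N1-C6 are drawn as triple bonds in the reactants and as ring bonds in the product. The changed group stands on no reacting atom but on a neighbour of one: it is bonded to the sulfur, and the sulfur is bonded to C6, the atom that takes on O3. That places the group two bonds from C6.

Each product has a five-membered ring running C6, O3, N4, C9, N1 and back to C6. The trifluoromethyl group stands on C9, and the sulfonyl group, with its ethyl or 4-chlorophenyl, stands on C6.

For either member a barrier is the height above the separated molecules; the kind of energy and the medium stay the same throughout: electronic energy, in the gas phase; the geometries come from B3LYP-D3(BJ)/def2-SVP for both levels; gaps of 1.0 kcal/mol or less are left uncalled.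

The ethyl member comes to a barrier of 12.5 kcal/mol at B3LYP/def2-SVP, the 4-chlorophenyl member to one of 13.7 kcal/mol: the two lie 1.2 kcal/mol apart, and the ethyl member has the lower barrier.

At B3LYP-D3(BJ)/def2-SVP the barrier is 7.2 kcal/mol for the ethyl member and 8.0 kcal/mol for the 4-chlorophenyl member: 0.8 kcal/mol apart, and so too close to call.

Between B3LYP/def2-SVP and B3LYP-D3(BJ)/def2-SVP the two barriers move by -5.3 kcal/mol (the ethyl member) and -5.7 kcal/mol (the 4-chlorophenyl member); with its sign, as the 4-chlorophenyl member's barrier less the ethyl member's, the gap reads +1.2 kcal/mol and then +0.8 kcal/mol: a move of 0.4 kcal/mol.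

For the 60 pairs counted in this class, which 45 reactions make up, by size, the median move is 4.8 kcal/mol for a barrier and 0.5 kcal/mol for a gap, and eight gaps of ten move by 0.8 kcal/mol or less; among the 44 pairs with a called gap at B3LYP/def2-SVP the order is the same at B3LYP-D3(BJ)/def2-SVP for 41, the other way round for none and too close to call for 3; this pair is one of those counted.

If a further pair of this class is in question, the gap at B3LYP-D3(BJ)/def2-SVP is usually found within 0.8 kcal/mol of the gap at B3LYP/def2-SVP; a single barrier is another matter: its median move, 4.8 kcal/mol, is at least twice the gap's, 0.5 kcal/mol; the 0.8 kcal/mol comes from the spread of the gaps' moves and holds nothing of the error of either level.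

Worked on this pair: a move of 0.4 kcal/mol, within the 0.8 kcal/mol that eight of ten keep; the pair's order, called at B3LYP/def2-SVP, comes too close to call at B3LYP-D3(BJ)/def2-SVP.

How often such an estimate holds was counted on some computed cases of the class; for further cases it may hold less often.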